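The question is how high the barrier is for the step `C[N:9](O)/[C:6](O)=[N:8]\[CH2:1]C>>C[N:9](O)[CH2:1]C.O[C:6]#[N:8]`, how long the changing bonds are at the transition state and where that transition state lies along the path.

The forecaster pictured one coupled fragmentation in which the ethyl carbon C1 would migrate from N8 to N9 and N9-C6 would break. It reasoned that the three bond changes would be linked through a four-membered arrangement of C1, N8, C6 and N9. It expected C1 to bridge two nitrogens held at a fixed separation by C6. The forecaster argued that N9-C6 would have to lengthen so that the double bond between C6 and N8 could become a triple bond. The forecaster reasoned that a saturated carbon passing between two nitrogens would be electronically unfavourable, and that the migrating group could not keep good overlap with both ends. The nitrogen lone pairs and the hydroxyl groups were expected to offer hardly any relief. The forecaster thought that the triple bond and the release of a stable small molecule would help the reaction energy but would leave the intrinsic cost of the cyclic geometry in place. The forecaster concluded that this cost would fix the barrier.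

For the geometry, C1 should stand roughly midway between the two nitrogens, with C1-N8 stretched. N9-C6 should be clearly past its normal length yet unsevered, since the triple bond was expected to develop only as N9 departs. The forecaster reasoned that bond making and bond breaking would be balanced and that the transition state would be central along the path.

As drawn, N8 carries the ethyl group through C1 and is doubly bonded to C6. C6 also carries a hydroxyl group and N9, and N9 carries a methyl group and a hydroxyl group. C1-N9 forms, C1-N8 breaks, N9-C6 breaks and C6-N8 rises to a triple bond.

Energies come next. Energies are given in electronic energy at ωB97M-V/def2-TZVP//B3LYP-D3(BJ)/def2-SVP in the gas phase, unless something else is named, and a barrier is counted from the minimum at the reactant end of the path. The calculation gives a barrier in electronic energy above the minimum at the reactant end of the path at ωB97M-V/def2-TZVP//B3LYP-D3(BJ)/def2-SVP in the gas phase that comes to 85.6 kcal/mol. The blind forecast of 52.0 kcal/mol for the barrier in electronic energy above the minimum at the reactant end of the path at ωB97M-V/def2-TZVP//B3LYP-D3(BJ)/def2-SVP in the gas phase lies 33.6 kcal/mol under the calculated value. The step as a whole comes with a reaction energy in electronic energy between the minima at the two ends of the path at ωB97M-V/def2-TZVP//B3LYP-D3(BJ)/def2-SVP in the gas phase that comes to 20.6 kcal/mol.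

Now the geometry of the saddle point. The bond that holds the ethyl group opens the path with C1-N8 measuring 1.45 Å at the reactant end of the path and arrives at C1-N8 measuring 2.34 Å at the transition state. The forecast of 2.05 Å for C1-N8 is 0.29 Å shorter than the calculated value. The bond between the hydroxylamine nitrogen and the carbon of the departing fragment starts with N9-C6 measuring 1.41 Å at the reactant end of the path and arrives at N9-C6 measuring 1.47 Å at the transition state. The forecast of 1.85 Å for N9-C6 is 0.38 Å longer than the calculated value. The new bond stands at C1-N9 measuring 2.16 Å, and the path ends with C1-N9 measuring 1.46 Å at the product end of the path.

The electronic picture comes next, and by bond order is meant the Wiberg bond order in the IAO basis, by charge the IAO charge, at B3LYP-D3(BJ)/def2-SVP. The migrating carbon carries -0.12 e on C1 at the reactant end of the path and then -0.07 e on C1 at the transition state. The nitrogen bearing the ethyl group carries -0.38 e on N8 at the reactant end of the path and then -0.53 e on N8 at the transition state. The carbon bearing the hydroxyl group carries 0.41 e on C6 at the reactant end of the path and then 0.31 e on C6 at the transition state. The nitrogen bearing the methyl group carries -0.06 e on N9 at the reactant end of the path and then 0.01 e on N9 at the transition state.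

The optimised saddle point has C1-N9 with a bond order of 0.37, C1-N8 with a bond order of 0.35 and N9-C6 with a bond order of 0.87, beside C6-N8 with a bond order of 2.06. C1-N9 has covered 37% of the way to its product bond order, C1-N8 has covered 65% of the way to its product bond order, and N9-C6 has covered 17% of the way to its product bond order. The three forming and breaking bonds have made 40% of their change in bond order on average, with a synchronicity of 0.68 at the transition state. The path has a single stage. Along the path C1-N9 changes before N9-C6, and along the path N9-C6 lags behind C1-N8. On the position of the saddle point along the path, the blind forecast that the transition state would be central does not hold: the saddle point is early.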